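`C/[N+:2]([O-:5])=[CH:1]/c1ccccc1Cl.C[C:9]#[C:8]CO`

Two bonds have to be made, C1-C8 and O5-C9, and both can be traced on the labelled structures of the reaction `C/[N+:2]([O-:5])=[CH:1]/c1ccccc1Cl.C[C:9]#[C:8]CO>>C[N:2]1[O:5][C:9](C)=[C:8](CO)[C@H:1]1c1ccccc1Cl`.

As drawn, from left to right, this step is a 1,3-dipolar cycloaddition of a nitrone to an alkyne.

On the left stand two molecules. In the nitrone, C1 carries a hydrogen and the chlorophenyl ring and is doubly bonded to N2; N2 carries a methyl group and O5, and the drawing gives N2 a positive and O5 a negative formal charge. In the alkyne, C8 and C9 are joined by a triple bond; C9 carries a methyl group and C8 a hydroxymethyl group.

The drawn product holds a ring of five atoms, running N2, O5, C9, C8, C1 and back to N2. N2 and O5 carry no formal charge there. C1-N2 drops to a single bond. C8-C9 stands as a double bond in that ring, and N2-O5 is drawn single on both sides. O5 is now bonded to the carbon with the methyl group, C1 to the carbon with the hydroxymethyl group, and C1 is drawn as a stereocentre.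

Energies are given in electronic energy at B3LYP-D3(BJ)/def2-SVP in the gas phase and a barrier is counted from the complex of the two partners, unless something else is named. Bond orders are Wiberg bond orders in the IAO basis and charges are IAO charges.

Three things remain open from the drawing alone: the place of the transition state on the path, its height, and the progress of the new bonds there. The pairs to watch along the path are C1 with C8 and O5 with C9. 25% into the stretch of the path in which the bonds change, the electronic energy at B3LYP-D3(BJ)/def2-SVP in the gas phase stands at 18.6 kcal/mol above the complex of the two partners; C1-C8 is 2.43 Å long (bond order 0.15), O5-C9 is 2.26 Å long (0.16).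

Where does the transition state lie? The transition state lies at 42% of the stretch of the path in which the bonds change.

How high does it stand? The calculation finds a barrier of 21.4 kcal/mol above the complex of the two partners, in electronic energy at B3LYP-D3(BJ)/def2-SVP in the gas phase, and beside it a barrier of 21.8 kcal/mol above the complex of the two partners, in electronic energy at ωB97M-V/def2-TZVP//B3LYP-D3(BJ)/def2-SVP in the gas phase.

How far have the forming bonds come at the transition state? At the transition state the two forming bonds stand, on average, at 32% of their change in bond order; under 40% counts as early and over 60% as late, so it is early; the per cent of the stretch measures something else, the place on the way. The path runs in one stage.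

The same pairs, C1 with C8 and O5 with C9, are the atoms to read again further along the path. 76% into the stretch of the path in which the bonds change, the electronic energy at B3LYP-D3(BJ)/def2-SVP in the gas phase stands at 1.5 kcal/mol above the complex of the two partners; C1-C8 is 1.81 Å long (bond order 0.78), O5-C9 is 1.69 Å long (0.76). The path goes on beyond the point at 76% of that stretch: the energy there is still 36.1 kcal/mol above the minimum at the product end of the path. The step has a reaction energy of -34.6 kcal/mol between the minima at the two ends of the path, in electronic energy at B3LYP-D3(BJ)/def2-SVP in the gas phase.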